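A: On seeing `CC/[CH:3]=[CH:6]/[CH2:8][S:9][C:7]#[N:1]>>CC[C@@H:3]([CH:6]=[CH2:8])[N:1]=[C:7]=[S:9]` the forecaster pictured a cyclic arrangement of C3, C6, C8, S9, C7 and N1.

B: What does the drawing itself fix?

A: N1-C3 forms and S9-C8 breaks. C6-C3 drops to a single bond and C8-C6 rises to a double bond. N1-C7 goes from a triple to a double bond, and C7-S9 rises to a double bond.

B: The step drawn here, read from left to right, is a [3,3]-sigmatropic rearrangement of an allylic cyanate or thiocyanate to an isocyanate or isothiocyanate.

B: What was the reasoning on the barrier?

A: The forecaster reasoned that sulfur would be a good leaving atom on a long, weak bond to C8. It also reasoned that the linear cyano group would need to bend only modestly.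

B: And the ethyl group on C3?

A: The forecaster judged that it would slightly hinder the approach of N1. It expected the same group to stabilize partial positive character at C3. The net effect on the barrier should be small.

B: What about the two lengths at the saddle point?

A: The forecaster argued that the long, soft carbon-sulfur bond should be clearly stretched there. N1-C3 was expected to be still long, with both partial bonds well developed.

B: And the position along the path?

A: The forecaster reasoned that the nitrogen-bound arrangement would be the more stable one, so the step should run downhill. It expected breaking and forming to be balanced. The forecaster concluded that the saddle point would be central.

B: Over to the calculation. What marks the saddle point?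

A: The optimised structure has a single imaginary frequency of 248i cm-1.

B: How many stages does the path have?

A: The path has a single stage.

B: Start with the bond being cut.

A: In the calculation, the path opens with S9-C8 measuring 1.88 Å at the reactant end of the path and reaches S9-C8 measuring 2.63 Å at the transition state. The forecast of 2.50 Å for S9-C8 was 0.13 Å too short, which counts as a hit.

B: And the new bond?

A: For this bond the calculation has N1-C3 measuring 1.44 Å at the product end of the path and N1-C3 measuring 2.16 Å at the transition state. The forecast of 2.20 Å for N1-C3 was 0.04 Å too long, which counts as a hit.

B: Now the bonding. What do the figures stand for?

A: The charges are IAO charges and the bond orders are of Wiberg's kind, in the IAO basis, at B3LYP-D3(BJ)/def2-SVP.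

B: How far have the two main bonds come?

A: The saddle structure shows N1-C3 with a bond order of 0.28 at the transition state and S9-C8 with a bond order of 0.30. N1-C3 stands at 29% of its change in bond order, and S9-C8 stands at 67% of its change in bond order. On average the two forming and breaking bonds stand at 48% of their change in bond order. The pair has a synchronicity of 0.60 at the transition state. Breaking and forming are thus less balanced in their progress than the forecaster expected. On the place of the saddle point along the path: the blind forecast that the transition state would be central holds: the saddle point is central.

B: Which of the two is in front?

A: At the transition state, S9-C8 is further along than N1-C3.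

B: And in the imaginary mode?

A: N1-C3 makes up 66% of the stretching of the two forming and breaking bonds in the imaginary mode, and S9-C8 makes up 34% of the stretching of the two forming and breaking bonds in the imaginary mode.

B: What of the remaining ring bonds?

A: The ring carries C7-S9 with a bond order of 1.51 at the transition state and C8-C6 with a bond order of 1.56. Beside them stand N1-C7 with a bond order of 2.41 and C6-C3 with a bond order of 1.39.

B: Does the sulfur's charge shift?

A: The calculation assigns a charge of 0.22 e on S9 at the reactant end of the path and a charge of -0.02 e on S9 at the transition state. Nitrogen carries a charge of -0.23 e on N1 at the reactant end of the path and a charge of -0.32 e on N1 at the transition state.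

B: Now the energies.

A: The setting, unless another is named: electronic energy, ωB97M-V/def2-TZVP//B3LYP-D3(BJ)/def2-SVP, the gas phase, with a barrier measured from the minimum at the reactant end of the path.

B: Where do the two ends of the path stand?

A: The step comes with a reaction energy of -3.3 kcal/mol between the minima at the two ends of the path, in electronic energy at ωB97M-V/def2-TZVP//B3LYP-D3(BJ)/def2-SVP in the gas phase.

B: And the climb?

A: The climb comes out as a 25.1 kcal/mol barrier above the minimum at the reactant end of the path, in electronic energy at ωB97M-V/def2-TZVP//B3LYP-D3(BJ)/def2-SVP in the gas phase. The blind forecast of 27.0 kcal/mol for the barrier in electronic energy above the minimum at the reactant end of the path at ωB97M-V/def2-TZVP//B3LYP-D3(BJ)/def2-SVP in the gas phase was 1.9 kcal/mol too high, which counts as a hit.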